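`COC(=O)[c:6]1o[cH:5][cH:4][cH:9]1.C1COC([CH:1]=[O:8])O1`

The furan ring carries the ester group directly on C6, one of the two carbons bonded to the ring oxygen. The other such carbon, C5, bears a hydrogen, as do C4 and C9, which complete the ring. In the second molecule, C1 is a carbonyl carbon, double-bonded to O8. It bears a hydrogen and a five-membered ring with two oxygens, attached through the ring carbon that lies between those oxygens. As drawn, the step is `COC(=O)[c:6]1o[cH:5][cH:4][cH:9]1.C1COC([CH:1]=[O:8])O1>>COC(=O)[C@@:6]12O[C@@H:5]([CH:4]=[CH:9]1)[C@@H:1](C1OCCO1)[O:8]2`. As drawn, from left to right, this step is a hetero-Diels-Alder reaction of a diene with a heterodienophile.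

Two bonds form, C5-C1 and C6-O8. C1-O8 drops to a single bond, C5-C4 and C9-C6 each drop to a single bond, and C4-C9 rises to a double bond. C5 and C6 stay joined through the ring oxygen, which now bridges a new ring system. The ester group remains on C6, and that carbon now holds two oxygens of the new framework. At the saddle point the reacting atoms form a ring of six atoms, and the transition state is endo.

The saddle point and the minima on both sides were optimised at B3LYP-D3(BJ)/def2-SVP, and every other level here is a single point on those structures. The drawings leave two questions open. How high is the barrier at each level, and what reaction energy comes with it?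

The setting, unless another is named: electronic energy, B3LYP-D3(BJ)/def2-SVP, the gas phase, with a barrier measured from the separated molecules. The calculation at the level of the optimisation arrives at an 18.7 kcal/mol barrier at B3LYP-D3(BJ)/def2-SVP in the gas phase, in electronic energy, above the separated molecules. Beside it stands a reaction energy of 7.2 kcal/mol at B3LYP-D3(BJ)/def2-SVP in the gas phase, in electronic energy, between the separate, relaxed molecules of the two sides.

The first single point keeps the functional of the optimisation and exchanges the basis set. This calculation yields an 18.3 kcal/mol barrier at B3LYP-D3(BJ)/6-31G(d)//B3LYP-D3(BJ)/def2-SVP in the gas phase, in electronic energy, above the separated molecules. For the two sides of the step it yields a reaction energy of 6.5 kcal/mol at B3LYP-D3(BJ)/6-31G(d)//B3LYP-D3(BJ)/def2-SVP in the gas phase, in electronic energy, between the separate, relaxed molecules of the two sides. Set against the starting value, from B3LYP-D3(BJ)/def2-SVP to B3LYP-D3(BJ)/6-31G(d)//B3LYP-D3(BJ)/def2-SVP the barrier, counted from the separated molecules, moves by 0.4 kcal/mol: the two values count as about the same; both barriers are in electronic energy in the gas phase.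

The second single point keeps the basis set and exchanges the functional. Here the step has a 14.8 kcal/mol barrier at PBE0-D3(BJ)/def2-SVP//B3LYP-D3(BJ)/def2-SVP in the gas phase, in electronic energy, above the separated molecules. With it comes a reaction energy of -0.5 kcal/mol at PBE0-D3(BJ)/def2-SVP//B3LYP-D3(BJ)/def2-SVP in the gas phase, in electronic energy, between the separate, relaxed molecules of the two sides. The shift is plain: from B3LYP-D3(BJ)/def2-SVP to PBE0-D3(BJ)/def2-SVP//B3LYP-D3(BJ)/def2-SVP the barrier, counted from the separated molecules, falls by 3.9 kcal/mol; both barriers are in electronic energy in the gas phase.

The third single point exchanges functional and basis set at once. On the same structures the step now has a 20.9 kcal/mol barrier at ωB97M-V/def2-TZVP//B3LYP-D3(BJ)/def2-SVP in the gas phase, in electronic energy, above the separated molecules. Its partner value is a reaction energy of 2.4 kcal/mol at ωB97M-V/def2-TZVP//B3LYP-D3(BJ)/def2-SVP in the gas phase, in electronic energy, between the separate, relaxed molecules of the two sides. For this final pair of levels, from B3LYP-D3(BJ)/def2-SVP to ωB97M-V/def2-TZVP//B3LYP-D3(BJ)/def2-SVP the barrier, counted from the separated molecules, rises by 2.2 kcal/mol; both barriers are in electronic energy in the gas phase.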